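Look at the two molecules before anything else. The diene `Br[C:9]([CH:5]=[CH2:6])=[CH2:2]` is a chain of four carbons, C2, C9, C5 and C6, and the inner carbon C9 bears a bromine. Its partner `CO/[CH:7]=[CH:3]/[N+](=O)[O-]` is an alkene with a methoxy group on C7 and a nitro group on C3, on opposite sides of the double bond. What has to happen? C6-C7 forms and C2-C3 forms, so a six-membered carbocycle closes. C6-C5 drops to a single bond, C9-C2 drops to a single bond, C7-C3 drops to a single bond, and C5-C9 rises to a double bond that keeps the bromine, as `CO[C@@H]1CC=C(Br)C[C@H]1[N+](=O)[O-]` shows. At the saddle point the reacting atoms form a ring of six, in the exo shape.

How high would you put the barrier from the drawing alone? The forecaster reasoned that the nitro group makes the alkene reactive toward the diene. It thought that the methoxy group would take back part of that electron demand, which should push the barrier up against a plain nitroalkene. The forecaster judged the bromine to leave the diene close to an unsubstituted one. It also expected the diene to pay something for reaching its reactive shape. For the reaction energy, the forecaster argued that turning two pi bonds into two sigma bonds should release much energy, and that losing the conjugation of nitro group, methoxy group and alkene would trim the release.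

Now you need a convention: unless something else is named, an energy here is an electronic energy at ωB97M-V/def2-TZVP on geometries from B3LYP-D3(BJ)/def2-SVP in the gas phase, and a barrier is counted from the separated molecules. For this saddle point the calculation gives a barrier of 21.9 kcal/mol in electronic energy above the separated molecules at ωB97M-V/def2-TZVP//B3LYP-D3(BJ)/def2-SVP in the gas phase. On the barrier, the blind forecast of 21.0 kcal/mol for the barrier in electronic energy above the separated molecules at ωB97M-V/def2-TZVP//B3LYP-D3(BJ)/def2-SVP in the gas phase was 0.9 kcal/mol too low, which counts as a hit. The blind forecast of -35.0 kcal/mol for the reaction energy in electronic energy between the separate, relaxed molecules of the two sides at ωB97M-V/def2-TZVP//B3LYP-D3(BJ)/def2-SVP in the gas phase was 10.7 kcal/mol too high.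

Is that the only number you may call the barrier? Walk through the kinds of energy. To begin, going from electronic energy to electronic energy with zero-point energy at B3LYP-D3(BJ)/def2-SVP in the gas phase raises the barrier, counted from the separated molecules, by 1.6 kcal/mol. Next, going from electronic energy to enthalpy at B3LYP-D3(BJ)/def2-SVP in the gas phase moves the barrier, counted from the separated molecules, by 0.9 kcal/mol, which counts as about the same. With the free energy, going from electronic energy to free energy (harmonic, 1 atm) at B3LYP-D3(BJ)/def2-SVP in the gas phase raises the barrier, counted from the separated molecules, by 15.3 kcal/mol. What is the treatment of low modes after Grimme? Each vibration's entropy is placed between that of a harmonic oscillator and that of a free rotor, the softer the vibration the closer to the rotor, while zero-point energy and enthalpy stay harmonic. Handled that way, going from electronic energy to free energy (low modes after Grimme, 1 atm) at B3LYP-D3(BJ)/def2-SVP in the gas phase raises the barrier, counted from the separated molecules, by 15.8 kcal/mol.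

Then keep the geometries and change the level: on the geometries optimised at B3LYP-D3(BJ)/def2-SVP, the saddle point's and those of the minima on both sides, the barrier in electronic energy above the separated molecules in the gas phase comes to 14.7 kcal/mol at B3LYP-D3(BJ)/def2-SVP, 19.5 kcal/mol at B3LYP-D3(BJ)/def2-TZVP, 12.8 kcal/mol at PBE0-D3(BJ)/def2-SVP, 18.6 kcal/mol at ωB97X-D/def2-SVP and 21.9 kcal/mol at ωB97M-V/def2-TZVP.

One choice remains, the standard state, and with it you arrive at a barrier of 35.4 kcal/mol in free energy (harmonic, 1 M) above the separated molecules at ωB97M-V/def2-TZVP//B3LYP-D3(BJ)/def2-SVP in the gas phase.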